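`FC(F)(F)/[CH:8]=[CH:3]/[CH:9]=[CH2:5].O=C1C=CC(=O)[CH:2]=[C:1]1Br`

Two bonds have to be made, C5-C1 and C8-C2. In the same step C9-C3 rises to a double bond, C5-C9 drops to a single bond, C3-C8 drops to a single bond, and C1-C2 drops to a single bond. The four-carbon chain of `[CH2:5]=[CH:9]/[CH:3]=[CH:8]/C(F)(F)F` runs from the methylene end C5 through C9 and C3 to C8, which carries the trifluoromethyl group. In `O=C1C=CC(=O)[C:1](Br)=[CH:2]1` the double bond C1-C2 has bromine on C1 and hydrogen on C2, and each of these two carbons stands next to a carbonyl group. C5 bonds to C1 and C8 bonds to C2, so a new six-membered ring of C1, C2, C8, C3, C9 and C5 closes onto the old one in `O=C1C=CC(=O)[C@@]2(Br)CC=C[C@H](C(F)(F)F)[C@@H]12`.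

As drawn, from left to right, this step is a Diels-Alder reaction.

At the saddle point the reacting atoms form a ring of six atoms, and the transition state is exo. That saddle point and the minima on both sides were optimised at B3LYP-D3(BJ)/def2-SVP, and every other level here is a single point on those geometries. How high is the barrier at each level? By how much does each level shift it from the value at the geometry's own level? What do the reaction energies come to?

What follows is electronic energy at B3LYP-D3(BJ)/def2-SVP in the gas phase wherever nothing else is named, with each barrier counted from the separated molecules.

Starting with a change of basis set, in electronic energy in the gas phase, the change from B3LYP-D3(BJ)/def2-SVP to B3LYP-D3(BJ)/def2-TZVP//B3LYP-D3(BJ)/def2-SVP raises the barrier, counted from the separated molecules, by 5.7 kcal/mol. Next comes a level with another functional and another basis set, and for this one in electronic energy in the gas phase, the change from B3LYP-D3(BJ)/def2-SVP to M06-2X/6-31G(d)//B3LYP-D3(BJ)/def2-SVP raises the barrier, counted from the separated molecules, by 2.3 kcal/mol. With the basis set of the geometry's own level kept and the functional exchanged, in electronic energy in the gas phase, the change from B3LYP-D3(BJ)/def2-SVP to PBE0-D3(BJ)/def2-SVP//B3LYP-D3(BJ)/def2-SVP lowers the barrier, counted from the separated molecules, by 1.7 kcal/mol.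

How high, then, does the saddle point stand at each level? In the calculation, on the geometries optimised at B3LYP-D3(BJ)/def2-SVP, the saddle point's and those of the minima on both sides, the barrier in electronic energy above the separated molecules in the gas phase comes to 14.2 kcal/mol at B3LYP-D3(BJ)/def2-SVP, 19.9 kcal/mol at B3LYP-D3(BJ)/def2-TZVP, 16.5 kcal/mol at M06-2X/6-31G(d) and 12.5 kcal/mol at PBE0-D3(BJ)/def2-SVP.

The minima on both sides also give the energy of the whole step, from the two reactants to the bicyclic product. At the geometry's own level the step carries a reaction energy of -43.3 kcal/mol in electronic energy between the separate, relaxed molecules of the two sides at B3LYP-D3(BJ)/def2-SVP in the gas phase. The change of basis set gives a reaction energy of -32.8 kcal/mol in electronic energy between the separate, relaxed molecules of the two sides at B3LYP-D3(BJ)/def2-TZVP//B3LYP-D3(BJ)/def2-SVP in the gas phase. The next single point yields a reaction energy of -48.8 kcal/mol in electronic energy between the separate, relaxed molecules of the two sides at M06-2X/6-31G(d)//B3LYP-D3(BJ)/def2-SVP in the gas phase. The remaining level comes out with a reaction energy of -53.1 kcal/mol in electronic energy between the separate, relaxed molecules of the two sides at PBE0-D3(BJ)/def2-SVP//B3LYP-D3(BJ)/def2-SVP in the gas phase. Outside that comparison, ωB97M-V/def2-TZVP, which benchmarks usually find more accurate, gives this step a barrier of 21.5 kcal/mol and a reaction energy of -44.5 kcal/mol on the same geometries.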